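At the saddle point of this step, where does silicon stand between its two carbons, and how high does that point lie? Let us put the step on the board: `C[SiH2:1][CH2:7]/[CH:8]=[CH:9]/C1CCC1>>C[SiH2:1][C@@H:9](C1CCC1)[CH:8]=[CH2:7]`. As drawn, from left to right, this step is a 1,3-silyl shift of an allylsilane. On the left, Si1 carries a methyl group and two hydrogens and is bonded to the methylene carbon C7; C7 is joined to C8, and C8 is double-bonded to C9. The reactant also carries a four-membered carbon ring. That ring stands on C9, the carbon that receives silicon. So Si1-C9 forms and Si1-C7 breaks, while C7-C8 rises to a double bond and C8-C9 drops to a single bond.

Does silicon stop anywhere between the two carbons? The path runs in one stage. How long are the two bonds along the way? We begin with the bond that goes: the reactant has an Si1-C7 distance of 1.90 Å at the reactant end of the path. The optimised saddle point has lengths of 2.35 Å for Si1-C9 and 2.35 Å for Si1-C7 at the transition state, and the new bond in the product has an Si1-C9 distance of 1.91 Å at the product end of the path.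

Do two matching lengths mean two bonds at matching stages? We need a yardstick here: by bond order is meant the Wiberg bond order in the IAO basis, by charge the IAO charge, at B3LYP-D3(BJ)/def2-SVP. The saddle point carries a bond order of 0.25 for Si1-C9 at the transition state and a bond order of 0.24 for Si1-C7, and along the carbon chain we find a bond order of 1.29 for C7-C8 and a bond order of 1.29 for C8-C9. Measured against each bond's own start and end, Si1-C9 has made 27% of its change in bond order, and Si1-C7 has made 75% of its change in bond order. Si1-C7 is further along than Si1-C9 at the transition state.

Where does this place the saddle point between the two structures on the board? On average the two forming and breaking bonds stand at 51% of their change in bond order at the transition state, and the transition state is central.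

Now the height of the pass. Unless something else is named, an energy here is an electronic energy at ωB97M-V/def2-TZVP on geometries from B3LYP-D3(BJ)/def2-SVP in the gas phase and a barrier is counted from the reactant at its lowest located minimum. The calculation gives a 50.2 kcal/mol barrier in electronic energy above the reactant at its lowest located minimum at ωB97M-V/def2-TZVP//B3LYP-D3(BJ)/def2-SVP in the gas phase. And where does the step end? The two ends of the path differ by a 2.6 kcal/mol reaction energy in electronic energy between the reactant and the product, each at its lowest located minimum at ωB97M-V/def2-TZVP//B3LYP-D3(BJ)/def2-SVP in the gas phase.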